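`C[CH:5](C)[NH:9][CH2:8]O`

Student: When a paper quotes a barrier for a step like this one, how does that number depend on the level named beside it?

Tutor: Let us begin with the bonds. C5-H5 breaks, C8-H8 breaks, and H5-H8 forms. You can read all of this off the labelled reaction, `C[CH:5](C)[NH:9][CH2:8]O>>C[C-:5](C)/[NH+:9]=[CH:8]\O.[H][H]`. In the starting molecule `C[CH:5](C)[NH:9][CH2:8]O`, the nitrogen N9 sits between two carbons. C5 carries two methyl groups and H5. C8 carries the hydroxyl group and H8. The two hydrogens stand on the two carbon neighbours of N9, and they leave as one molecule, `[H][H]`. What stays behind is `C[C-:5](C)/[NH+:9]=[CH:8]\O`, drawn with a negative formal charge on C5, a positive formal charge on N9, and a double bond from N9 to C8.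

The saddle point of this step and the minima on both sides of it were optimised at B3LYP-D3(BJ)/def2-SVP. The two further levels are single points on those same structures. That leaves several things open. What does each change of level do to the barrier, in which direction and by how much? How high does the barrier then stand at each level? And what does the reaction energy come to?

Before any energy, the convention: barriers are counted from the minimum at the reactant end of the path; unless something else is named they are given in electronic energy, in the gas phase, at B3LYP-D3(BJ)/def2-SVP.

Now the shifts, starting from the geometry's own level. For the first change, in electronic energy in the gas phase, the change from B3LYP-D3(BJ)/def2-SVP to B3LYP/def2-SVP//B3LYP-D3(BJ)/def2-SVP raises the barrier, counted from the minimum at the reactant end of the path, by 2.3 kcal/mol. For the second change, in electronic energy in the gas phase, the change from B3LYP-D3(BJ)/def2-SVP to M06-2X/def2-TZVP//B3LYP-D3(BJ)/def2-SVP raises the barrier, counted from the minimum at the reactant end of the path, by 10.4 kcal/mol.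

With the shifts in hand we can turn to the barriers themselves, in the same order of levels. For the loss of H5 and H8 from `CC(C)NCO`, the barrier in electronic energy above the minimum at the reactant end of the path in the gas phase, always with the saddle point and the minima on both sides as optimised at B3LYP-D3(BJ)/def2-SVP, comes to 68.1 kcal/mol at B3LYP-D3(BJ)/def2-SVP, 70.4 kcal/mol at B3LYP/def2-SVP and 78.5 kcal/mol at M06-2X/def2-TZVP.

The reaction energies deserve a paragraph of their own, again level by level. At the geometry's own level the calculation finds a reaction energy of 60.8 kcal/mol in electronic energy between the minima at the two ends of the path at B3LYP-D3(BJ)/def2-SVP in the gas phase. The next level in our order yields a reaction energy of 60.9 kcal/mol in electronic energy between the minima at the two ends of the path at B3LYP/def2-SVP//B3LYP-D3(BJ)/def2-SVP in the gas phase. The remaining single points on these structures give a reaction energy of 68.8 kcal/mol in electronic energy between the minima at the two ends of the path at M06-2X/def2-TZVP//B3LYP-D3(BJ)/def2-SVP in the gas phase.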